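Look first at what hangs on the reacting atoms in `CO[C@@:1]12[CH:11]=[CH:5][C@@H:4]([O:7][C:6]1=O)[CH:3]=[C:9]2SC>>CO[c:1]1[cH:11][cH:5][cH:4][cH:3][c:9]1SC.O=[C:6]=[O:7]`. The bridgehead C1 carries a methoxy group and is bonded to the lactone carbonyl carbon C6. One atom along the ring, C9 carries a methylthio group and a double bond to C3. The other bridgehead, C4, carries a hydrogen and the lactone oxygen O7. So the bridge C6-O7 is tied into the ring at two points. Cut C1-C6 and C4-O7, and the bridge leaves as one small molecule, `O=C=O`, while the ring and its two substituents become `COc1ccccc1SC`. The step drawn here, read from left to right, is a retro-Diels-Alder loss of carbon dioxide from the bicyclic adduct of a 2-pyrone and an alkyne.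

One would expect the new benzene ring and the free carbon dioxide to pay for a strongly negative reaction energy. The forecaster reasoned that the lone pair on the methoxy oxygen should steady the partial positive charge at C1 as C1-C6 stretches. The forecaster thought the methylthio group on C9 should help too, by conjugating with the forming ring. The forecaster judged that both groups should bring the barrier below that of the unsubstituted case.

How high is the climb, then, and where does it end? One convention covers what comes: barriers are counted from the reactant at its lowest located minimum; unless something else is named they are given in electronic energy, in the gas phase, at ωB97M-V/def2-TZVP//B3LYP-D3(BJ)/def2-SVP. For this loss of carbon dioxide the calculation finds a barrier of 16.4 kcal/mol in electronic energy above the reactant at its lowest located minimum at ωB97M-V/def2-TZVP//B3LYP-D3(BJ)/def2-SVP in the gas phase. The blind forecast of 25.0 kcal/mol for the barrier in electronic energy above the reactant at its lowest located minimum at ωB97M-V/def2-TZVP//B3LYP-D3(BJ)/def2-SVP in the gas phase lies 8.6 kcal/mol over the calculated value.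

The reactant here is one molecule, so no separated partners come into the count. The path has a minimum of its own at the reactant end. The calculation shows a barrier of 16.4 kcal/mol in electronic energy above the minimum at the reactant end of the path at ωB97M-V/def2-TZVP//B3LYP-D3(BJ)/def2-SVP in the gas phase.

Now keep the geometries and change the level of theory. On the geometries optimised at B3LYP-D3(BJ)/def2-SVP, the saddle point's and those of the minima on both sides, the barrier in electronic energy above the reactant at its lowest located minimum in the gas phase comes to 11.4 kcal/mol at B3LYP-D3(BJ)/def2-SVP, 16.6 kcal/mol at M06-2X/def2-TZVP, 13.7 kcal/mol at PBE0-D3(BJ)/def2-TZVP, 16.5 kcal/mol at ωB97X-D/def2-SVP and 16.4 kcal/mol at ωB97M-V/def2-TZVP. Take the shift to each level in turn. Going from B3LYP-D3(BJ)/def2-SVP to M06-2X/def2-TZVP//B3LYP-D3(BJ)/def2-SVP, in electronic energy in the gas phase, raises the barrier, counted from the reactant at its lowest located minimum, by 5.2 kcal/mol. Next, going from B3LYP-D3(BJ)/def2-SVP to ωB97X-D/def2-SVP//B3LYP-D3(BJ)/def2-SVP, in electronic energy in the gas phase, raises the barrier, counted from the reactant at its lowest located minimum, by 5.1 kcal/mol. Finally, going from B3LYP-D3(BJ)/def2-SVP to PBE0-D3(BJ)/def2-TZVP//B3LYP-D3(BJ)/def2-SVP, in electronic energy in the gas phase, raises the barrier, counted from the reactant at its lowest located minimum, by 2.3 kcal/mol.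

Where does the step lead? The path closes with a -50.8 kcal/mol reaction energy in electronic energy between the minima at the two ends of the path at ωB97M-V/def2-TZVP//B3LYP-D3(BJ)/def2-SVP in the gas phase. The geometry's level has a -57.0 kcal/mol reaction energy in electronic energy between the minima at the two ends of the path at B3LYP-D3(BJ)/def2-SVP in the gas phase. The separated molecules give a -46.0 kcal/mol reaction energy in electronic energy between the separate, relaxed molecules of the two sides at ωB97M-V/def2-TZVP//B3LYP-D3(BJ)/def2-SVP in the gas phase. The blind forecast of -52.0 kcal/mol for the reaction energy in electronic energy between the separate, relaxed molecules of the two sides at ωB97M-V/def2-TZVP//B3LYP-D3(BJ)/def2-SVP in the gas phase lies 6.0 kcal/mol under the calculated value.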